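`[F:6][C:8][F:1].CC(C)(c1ccc(Cl)cc1)[C:9]#[CH:5]>>CC(C)(c1ccc(Cl)cc1)[C:9]1=[CH:5][C:8]1([F:6])[F:1]`

`[F:6][C:8][F:1].COc1ccccc1C(C)(C)[C:9]#[CH:5]>>COc1ccccc1C(C)(C)[C:9]1=[CH:5][C:8]1([F:6])[F:1]`

Each of the two reactions drawn here, read from left to right, is an addition of a singlet carbene to an alkyne (a cyclopropene forms).

Both the 4-chlorophenyl member and the 2-methoxyphenyl member start from difluorocarbene, in which C8 carries F6 and F1. The partner in each is a terminal alkyne: C5 is the end carbon with its hydrogen, and C9 is the inner carbon. C9 is bonded to a carbon that holds two methyl groups and an aryl ring. In both members the carbene carbon adds across the alkyne. Two bonds form, C8-C5 and C8-C9, and no bond breaks as drawn. C5-C9 is a triple bond in the alkyne and a double bond in the product.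

The one thing that changes from member to member is the aryl ring. The 4-chlorophenyl member has a chlorine on the ring carbon opposite the point of attachment. The 2-methoxyphenyl member has no chlorine and has a methoxy group on the ring carbon right next to the point of attachment. Neither ring stands on a reacting atom, but each stands on an atom next to one: the dimethyl carbon lies between the ring and C9, two bonds from the ring's attached carbon to C9.

Each product is a cyclopropene, with a three-membered ring. In that ring, C8 holds both fluorines, C5 has its hydrogen, and C9 has the dimethyl carbon with its aryl ring.

The geometries come from B3LYP-D3(BJ)/def2-SVP for both kinds of energy, the harmonic frequencies from the same level; all barriers here come from one level, B3LYP-D3(BJ)/def2-SVP, in the gas phase; the two barriers have the same kind of zero: the separated molecules; no lower barrier is named where the two lie within 1.0 kcal/mol; a free energy here means 298.15 K and an ideal gas at 1 atm for every molecule; two freely moving molecules have become one body at the saddle point, which trades translation and rotation for vibration, and the free energy counts this trade where the electronic energy does not.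

The 4-chlorophenyl member's barrier stands at 5.7 kcal/mol and the 2-methoxyphenyl member's at 4.0 kcal/mol in electronic energy; the gap is 1.7 kcal/mol, and the lower barrier is the 2-methoxyphenyl member's.

The 4-chlorophenyl member comes to a barrier of 17.5 kcal/mol in free energy, the 2-methoxyphenyl member to one of 16.0 kcal/mol; the gap is 1.5 kcal/mol, and the lower barrier is the 2-methoxyphenyl member's.

The barriers move by +11.8 kcal/mol for the 4-chlorophenyl member and by +12.0 kcal/mol for the 2-methoxyphenyl member between electronic energy and free energy; the 2-methoxyphenyl member's barrier less the 4-chlorophenyl member's makes a gap of -1.7 kcal/mol before the change and of -1.5 kcal/mol after, a move of 0.2 kcal/mol.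

Taking the counted pairs of the class together, 79 pairs of 36 reactions, the same change of the kind of energy moves a barrier by 11.8 kcal/mol in the median and a pair's gap by 0.2 kcal/mol, sizes without sign; eight of ten gaps move by 0.5 kcal/mol or less; among the 33 pairs with a called gap in electronic energy the order is the same in free energy for 30, the other way round for none and too close to call for 3; this pair is among those counted.

For a further pair of this class, the gap in free energy is usually found within 0.5 kcal/mol of the gap in electronic energy; against a gap's 0.2 kcal/mol, a barrier's own median move is 11.8 kcal/mol: twice as much or more; these numbers are on the change of the kind of energy alone, not on how true the harmonic treatment is.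

For this pair the gap's move is 0.2 kcal/mol: within the 0.5 kcal/mol that covers eight cases of ten; the pair's order holds: the 2-methoxyphenyl member has the lower barrier in electronic energy and in free energy.

How often such an estimate holds was counted on some computed cases of the class; for further cases it may hold less often.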